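Which bonds are made and broken in the step `N[C:7](O)=[O:8].C=[N:1][CH:9](C)C>>C=[N:1][C:7](N)(O)[O:8][CH:9](C)C`, and what barrier does the step have in each of two calculations on one set of geometries?

N1-C7 and C9-O8 have to be made, and C9-N1 has to be broken, while C7-O8 drops to a single bond. Its class: steps of two public data sets, computed anew, in which bonds between the same elements form, break and change their order in the same pattern.

One reactant, `N[C:7](=[O:8])O`, is carbamic acid. Its carbon, C7, bears an amino group and a hydroxyl group and is joined to O8 by a double bond. The other reactant, `C=[N:1][CH:9](C)C`, is an imine. Its nitrogen, N1, has a double bond to a methylene carbon and a single bond to C9. C9 is the central carbon of an isopropyl group, and it bears one hydrogen and two methyl groups. Neither reactant has a ring or a formal charge as drawn.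

The step joins the two molecules into one, and no atom is lost. The isopropyl group changes its partner from N1 to O8, and N1 becomes attached to C7, the carbon that held the double bond to O8. At the saddle point, the reacting atoms N1, C7, O8 and C9 form a ring of four atoms.

The product, `C=[N:1][C:7](N)(O)[O:8][CH:9](C)C`, has N1-C7 and C9-O8 as its new bonds. C7 now bears four heteroatoms: N1, the amino nitrogen, the hydroxyl oxygen and O8. O8 now bears the isopropyl group, and N1 keeps its double bond to the methylene carbon.

Geometries from B3LYP-D3(BJ)/def2-SVP; on them electronic energies in the gas phase, barriers from the separated molecules. 81.3 kcal/mol at B3LYP/def2-SVP, 74.9 kcal/mol at B3LYP-D3(BJ)/def2-SVP: this step's barrier moves by -6.4 kcal/mol between the two. Among the 121 steps of its class computed alike the median move is -5.4 kcal/mol; between -7.3 kcal/mol and -4.1 kcal/mol lie eight of ten: this step lies inside that span. Add the class's median to a barrier at B3LYP/def2-SVP: in eight of ten or more of these steps the sum lay within 1.9 kcal/mol of the barrier at B3LYP-D3(BJ)/def2-SVP; on a next step of the class allow for as much. This step's own sum, 75.9 kcal/mol, misses its barrier at B3LYP-D3(BJ)/def2-SVP by 1.0 kcal/mol: within the allowance; without the median added the miss is 6.4 kcal/mol; this step is itself among the 121 steps counted.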